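For the rearrangement `C[O:9][CH2:6][C@H:4](C)[O:8]O>>C[O:9][C@H:4](C)[CH2:6][O:8]O`, what barrier do two kinds of calculation give on one set of geometries, where does the change between them stand among steps of the same bond pattern, and what allowance belongs to a next such step? In the reactant, C4 bears a methyl group, one hydrogen and the hydroperoxy group through O8, and its neighbour C6 is a methylene carbon that bears the methoxy group through O9. The steps classed with this one are steps that start from one molecule, taken from two public data sets and computed anew; they share one pattern of bonds with it: two carbon-oxygen bonds form and two carbon-oxygen bonds break. Of a structure only the changing bonds, and which of them have an atom in common, decide on membership; 9 non-hydrogen atoms is the largest member's size.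

The reactant is an open chain of four carbons and three oxygens, an ether and a hydroperoxide in one molecule. O9 carries a methyl group as its other substituent, and O8 carries a second oxygen that bears the hydroperoxy hydrogen. The step exchanges these two oxygens between the neighbouring carbons. C4-O8 breaks and C6-O9 breaks, while C4-O9 forms and C6-O8 forms. At the saddle point the reacting atoms C4, C6, O8 and O9 form a ring of four atoms. In the product, an isomer of the reactant, C4 now bears the methoxy group and C6 now bears the hydroperoxy group.

Electronic energies in the gas phase, barriers from the minimum at the reactant end of the path; both levels on geometries from B3LYP-D3(BJ)/def2-SVP. The barrier of this step: 89.2 kcal/mol at M06-2X/def2-TZVP; 83.4 kcal/mol at ωB97M-V/def2-TZVP; the move, -5.8 kcal/mol. Over 127 steps of the class, computed alike, that change has a median of -5.4 kcal/mol; its middle eight tenths run from -6.3 kcal/mol to -3.8 kcal/mol: this step lies inside that span. Take the barrier at M06-2X/def2-TZVP of a next step computed alike and add the median of its class; the barrier at ωB97M-V/def2-TZVP should lie within 1.6 kcal/mol of that: the sum lay that near in eight of ten or more of the steps counted. If nothing is added, this step's barrier at M06-2X/def2-TZVP is 5.8 kcal/mol off the one at ωB97M-V/def2-TZVP; the class's median added gives a sum of 83.8 kcal/mol, 0.4 kcal/mol away: within the allowance. The 127 steps counted include this step.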